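Two bonds have to be made in `Cl/[CH:9]=[CH:4]/[CH:7]=[CH2:8].COC(=O)C[CH:6]=[O:2]>>COC(=O)C[C@H:6]1[C@@H:9](Cl)[CH:4]=[CH:7][CH2:8][O:2]1`: C9-C6 and C8-O2. C9, which carries the chlorine, and C8, a methylene end, are the two termini of the diene, with C4 and C7 as its inner carbons. The partner brings C6, the aldehyde carbon, and O2; the ester group stands one methylene away from C6. Reading the two sides of the drawing against each other, C6-O2 drops to a single bond, C9-C4 drops to a single bond, C7-C8 drops to a single bond, and C4-C7 rises to a double bond. The product is a six-membered ring containing O2, with chlorine on C9 and the ester side chain on the neighbouring C6. As drawn, from left to right, this step is a hetero-Diels-Alder reaction of a diene with a heterodienophile.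

The saddle point of this step has the endo shape, and there the reacting atoms form a ring of six atoms. That saddle point and the minima on both sides were optimised at B3LYP-D3(BJ)/def2-SVP; each further level in this discussion is a single point on those geometries. Two questions are open. How high is the barrier, and what is the reaction energy? And how far do these two numbers differ from level to level?

Here the level is B3LYP-D3(BJ)/def2-SVP in the gas phase, energies are told in electronic energy and a barrier is measured from the separated molecules, save where something else is named. For the saddle point, the calculation finds a barrier that comes to 17.4 kcal/mol in electronic energy above the separated molecules at B3LYP-D3(BJ)/def2-SVP in the gas phase. The step as a whole comes with a reaction energy of -30.1 kcal/mol in electronic energy between the separate, relaxed molecules of the two sides at B3LYP-D3(BJ)/def2-SVP in the gas phase.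

The first of the other levels exchanges the basis set alone. What does that exchange do to the barrier? On those geometries the result is a barrier that comes to 17.6 kcal/mol in electronic energy above the separated molecules at B3LYP-D3(BJ)/6-31G(d)//B3LYP-D3(BJ)/def2-SVP in the gas phase, alongside a reaction energy of -30.1 kcal/mol in electronic energy between the separate, relaxed molecules of the two sides at B3LYP-D3(BJ)/6-31G(d)//B3LYP-D3(BJ)/def2-SVP in the gas phase. Going from B3LYP-D3(BJ)/def2-SVP to B3LYP-D3(BJ)/6-31G(d)//B3LYP-D3(BJ)/def2-SVP, in electronic energy in the gas phase, moves the barrier, counted from the separated molecules, by 0.2 kcal/mol: the two values count as about the same.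

Another functional comes next, on the basis set of the optimisation. The same geometries now return a barrier that comes to 15.9 kcal/mol in electronic energy above the separated molecules at PBE0-D3(BJ)/def2-SVP//B3LYP-D3(BJ)/def2-SVP in the gas phase, and with it a reaction energy of -37.9 kcal/mol in electronic energy between the separate, relaxed molecules of the two sides at PBE0-D3(BJ)/def2-SVP//B3LYP-D3(BJ)/def2-SVP in the gas phase. Going from B3LYP-D3(BJ)/def2-SVP to PBE0-D3(BJ)/def2-SVP//B3LYP-D3(BJ)/def2-SVP, in electronic energy in the gas phase, lowers the barrier, counted from the separated molecules, by 1.5 kcal/mol.

A third functional remains, in two basis sets. What does it give on the basis set of the optimisation? Here the calculation has a barrier that comes to 21.8 kcal/mol in electronic energy above the separated molecules at ωB97X-D/def2-SVP//B3LYP-D3(BJ)/def2-SVP in the gas phase, beside a reaction energy of -34.7 kcal/mol in electronic energy between the separate, relaxed molecules of the two sides at ωB97X-D/def2-SVP//B3LYP-D3(BJ)/def2-SVP in the gas phase. Going from B3LYP-D3(BJ)/def2-SVP to ωB97X-D/def2-SVP//B3LYP-D3(BJ)/def2-SVP, in electronic energy in the gas phase, raises the barrier, counted from the separated molecules, by 4.4 kcal/mol.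

The last level keeps this third functional and takes up the other basis set. On the same geometries it comes out with a barrier that comes to 24.5 kcal/mol in electronic energy above the separated molecules at ωB97X-D/6-311+G(d,p)//B3LYP-D3(BJ)/def2-SVP in the gas phase, next to a reaction energy of -29.7 kcal/mol in electronic energy between the separate, relaxed molecules of the two sides at ωB97X-D/6-311+G(d,p)//B3LYP-D3(BJ)/def2-SVP in the gas phase. Going from B3LYP-D3(BJ)/def2-SVP to ωB97X-D/6-311+G(d,p)//B3LYP-D3(BJ)/def2-SVP, in electronic energy in the gas phase, raises the barrier, counted from the separated molecules, by 7.1 kcal/mol.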